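`O=[N+]([O-])[C:4]([CH2:6][O:3][CH:1]=[CH2:9])=[CH2:2]`

Two bonds carry this rearrangement: C9-C2 forms and O3-C6 breaks. Around them the double bonds trade places. C1-O3 rises to a double bond and becomes the aldehyde. C6-C4 rises to a double bond as well. C9-C1 drops to a single bond, and so does C4-C2. The starting material is `O=[N+]([O-])[C:4]([CH2:6][O:3][CH:1]=[CH2:9])=[CH2:2]`, a vinyl ether whose oxygen O3 is tied through the methylene C6 to the carbon C4. That carbon bears the nitro group and also holds the terminal methylene C2. The product is `O=[N+]([O-])[C:4](=[CH2:6])[CH2:2][CH2:9][CH:1]=[O:3]`. Here the nitro group still stands on C4, the alkene now ends at C6, and a chain of two methylene groups, C2 and C9, runs out to the aldehyde carbon C1.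

At the saddle point the reacting atoms C9, C1, O3, C6, C4 and C2 form a ring of six atoms, and the calculation describes its shape as a chair. The saddle point and the minima on both sides were optimised at B3LYP-D3(BJ)/def2-SVP in the gas phase. The other levels are single points on those structures.

For somebody who wants to use such a result, the questions are plain ones. How high is the climb from the vinyl ether to this chair? Which number does each of the other levels put on that climb, and how much energy does the step give back on the way to the aldehyde?

A word on bookkeeping comes before any energy: barriers are counted from the reactant at its lowest located minimum; unless something else is named they are given in electronic energy, in the gas phase, at B3LYP-D3(BJ)/def2-SVP. For the climb itself, keeping the structures of the saddle point and of the minima on both sides as B3LYP-D3(BJ)/def2-SVP gave them, the barrier in electronic energy above the reactant at its lowest located minimum in the gas phase is 24.9 kcal/mol at B3LYP-D3(BJ)/def2-SVP, 28.4 kcal/mol at ωB97M-V/def2-TZVP, 29.6 kcal/mol at ωB97X-D/def2-SVP and 28.9 kcal/mol at ωB97X-D/def2-TZVP.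

Next comes the energy of the whole step, from vinyl ether to aldehyde. The geometry's own level gives a -19.3 kcal/mol reaction energy in electronic energy between the separate, relaxed molecules of the two sides at B3LYP-D3(BJ)/def2-SVP in the gas phase. A single point then returns a -19.5 kcal/mol reaction energy in electronic energy between the separate, relaxed molecules of the two sides at ωB97M-V/def2-TZVP//B3LYP-D3(BJ)/def2-SVP in the gas phase. The next level in the series yields a -21.0 kcal/mol reaction energy in electronic energy between the separate, relaxed molecules of the two sides at ωB97X-D/def2-SVP//B3LYP-D3(BJ)/def2-SVP in the gas phase. The remaining one has a -20.1 kcal/mol reaction energy in electronic energy between the separate, relaxed molecules of the two sides at ωB97X-D/def2-TZVP//B3LYP-D3(BJ)/def2-SVP in the gas phase.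

What is left is the distance of each barrier from that of the geometry's own level, taken in the same order. To begin, going from B3LYP-D3(BJ)/def2-SVP to ωB97M-V/def2-TZVP//B3LYP-D3(BJ)/def2-SVP, in electronic energy in the gas phase, raises the barrier, counted from the reactant at its lowest located minimum, by 3.5 kcal/mol. For the next level, going from B3LYP-D3(BJ)/def2-SVP to ωB97X-D/def2-SVP//B3LYP-D3(BJ)/def2-SVP, in electronic energy in the gas phase, raises the barrier, counted from the reactant at its lowest located minimum, by 4.8 kcal/mol. To close the series, going from B3LYP-D3(BJ)/def2-SVP to ωB97X-D/def2-TZVP//B3LYP-D3(BJ)/def2-SVP, in electronic energy in the gas phase, raises the barrier, counted from the reactant at its lowest located minimum, by 4.0 kcal/mol.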